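Which bonds change in `O=C[C@H]1[C@H](c2ccco2)[C@H:1]2[C:8](=O)[O:6][C@@H:2]1[CH:4]=[CH:5]2>>O=[C:8]=[O:6].O=C[C@H]1[C@H](c2ccco2)[CH:1]=[CH:5][CH:4]=[CH:2]1`, and where does this step stand in its class?

The step drawn here, read from left to right, is a retro-Diels-Alder loss of carbon dioxide from the bicyclic adduct of a 2-pyrone and an alkene.

C1-C8 and C2-O6 are the two bonds that break, and the drawing joins no pair of atoms that stood apart in the reactant. C1-C5 rises to a double bond, C4-C2 rises to a double bond, and C5-C4 drops to a single bond. O6-C8 rises to a double bond.

The reactant is a bicyclic cyclic ester with C1 and C2 as its bridgehead carbons. Three bridges of two atoms each join them: C8 and O6 form the ester bridge, C5 and C4 the alkene bridge, and two unlabelled saturated carbons the third. Any two of these bridges close a six-membered ring. C8 carries the carbonyl oxygen. C1 bears one hydrogen and is bound to C8, to C5 and to the saturated carbon with the furan ring. C2 bears one hydrogen and is bound to O6, to C4 and to the saturated carbon with the formyl group. C5 and C4 each bear one hydrogen.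

Two molecules stand on the product side. One is carbon dioxide, built from C8, O6 and the carbonyl oxygen of the ester. The other is a cyclohexadiene, whose two neighbouring saturated carbons carry the formyl group and the furan ring. In this ring, C1 and C2 are alkene carbons, each bound to one of those saturated carbons.

Reaction energies are differences between the separate, relaxed molecules of the two sides; both levels are run on one set of geometries, from B3LYP-D3(BJ)/def2-SVP; the energies are electronic, in the gas phase.

The reaction energy of this step is -4.9 kcal/mol at M06-2X/def2-TZVP, -3.1 kcal/mol at ωB97M-V/def2-TZVP; that is a shift of +1.8 kcal/mol.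

In this class, with 384 steps counted, the median shift is +1.8 kcal/mol, with eight of ten between +1.4 kcal/mol and +2.4 kcal/mol; this step, one of those counted, lies inside that span.

On a further step of the class, the estimate of the reaction energy at ωB97M-V/def2-TZVP is the value at M06-2X/def2-TZVP plus 1.8 kcal/mol, give or take 0.6 kcal/mol, as far as that span reaches from the median; the margin is on the shift between the two levels alone, not on how accurate either level is.

On this step -4.9 kcal/mol plus 1.8 kcal/mol gives -3.1 kcal/mol, which is the value computed at ωB97M-V/def2-TZVP to the tenth.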